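`C1CC1[N+:5](=[CH2:1])[O-:7].C1C[CH:4]=[CH:9]O1`

The ring of reacting atoms at the saddle point has five members, C1, N5, O7, C9 and C4, and they belong to this step as drawn: `C1CC1[N+:5](=[CH2:1])[O-:7].C1C[CH:4]=[CH:9]O1>>C1C[C@@H:4]2[CH2:1][N:5](C3CC3)[O:7][C@@H:9]2O1`. The step drawn here, read from left to right, is a 1,3-dipolar cycloaddition of a nitrone to an alkene.

Read the left side atom by atom. In `[CH2:1]=[N+:5]([O-:7])C1CC1` the methylene end C1 is double-bonded to N5, which carries the formal plus charge and a cyclopropyl ring. O7 is bonded to N5 and carries the formal minus charge. In `[CH:4]1=[CH:9]OCC1` a five-membered ring holds the double bond C4-C9, and C9 is bonded to the ring oxygen.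

Now the right side, `C1C[C@@H:4]2[CH2:1][N:5](C3CC3)[O:7][C@@H:9]2O1`. Two bonds are new: C1-C4 forms and O7-C9 forms. C1-N5 drops to a single bond, and C4-C9 drops to a single bond. The product has two five-membered rings that share C4 and C9, and the cyclopropyl ring stays on N5.

The saddle point in question is the exo one. It and the minima on both sides were optimised at B3LYP-D3(BJ)/def2-SVP, and every other level here is a single point on those geometries. How high is the pass that leads to this product? And how far does that number differ from level to level while the structures stay as they are?

For the energies, unless something else is named, an energy here is an electronic energy at B3LYP-D3(BJ)/def2-SVP in the gas phase and a barrier is counted from the separated molecules. The starting figure for this pair of molecules is a barrier of 6.9 kcal/mol at B3LYP-D3(BJ)/def2-SVP in the gas phase, in electronic energy, above the separated molecules. Now the single points, one at a time. The first of them brings a barrier of 14.2 kcal/mol at B3LYP/def2-SVP//B3LYP-D3(BJ)/def2-SVP in the gas phase, in electronic energy, above the separated molecules. The second brings a barrier of 11.7 kcal/mol at M06-2X/6-311+G(d,p)//B3LYP-D3(BJ)/def2-SVP in the gas phase, in electronic energy, above the separated molecules. The third brings a barrier of 11.9 kcal/mol at ωB97X-D/6-311+G(d,p)//B3LYP-D3(BJ)/def2-SVP in the gas phase, in electronic energy, above the separated molecules.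

What about the far end of the path, the product set against the two starting molecules? The starting figure on this side is a -36.2 kcal/mol reaction energy at B3LYP-D3(BJ)/def2-SVP in the gas phase, in electronic energy, between the separate, relaxed molecules of the two sides. The first of the single points has a -29.9 kcal/mol reaction energy at B3LYP/def2-SVP//B3LYP-D3(BJ)/def2-SVP in the gas phase, in electronic energy, between the separate, relaxed molecules of the two sides. The second has a -40.8 kcal/mol reaction energy at M06-2X/6-311+G(d,p)//B3LYP-D3(BJ)/def2-SVP in the gas phase, in electronic energy, between the separate, relaxed molecules of the two sides. The third has a -38.9 kcal/mol reaction energy at ωB97X-D/6-311+G(d,p)//B3LYP-D3(BJ)/def2-SVP in the gas phase, in electronic energy, between the separate, relaxed molecules of the two sides.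

That leaves the barriers, each set against the starting figure, in the same order of levels as before. In electronic energy in the gas phase, the change from B3LYP-D3(BJ)/def2-SVP to B3LYP/def2-SVP//B3LYP-D3(BJ)/def2-SVP raises the barrier, counted from the separated molecules, by 7.3 kcal/mol. Next, in electronic energy in the gas phase, the change from B3LYP-D3(BJ)/def2-SVP to M06-2X/6-311+G(d,p)//B3LYP-D3(BJ)/def2-SVP raises the barrier, counted from the separated molecules, by 4.8 kcal/mol. And for the third single point, in electronic energy in the gas phase, the change from B3LYP-D3(BJ)/def2-SVP to ωB97X-D/6-311+G(d,p)//B3LYP-D3(BJ)/def2-SVP raises the barrier, counted from the separated molecules, by 5.0 kcal/mol.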